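In the reactant `F[B-:9](F)([CH2:1][CH:6]=[CH2:3])[N+:5](C1CC1)=[CH2:7]`, B9 carries two fluorine atoms, an allyl group bound through C1, and N5, with a formal negative charge on B9 and a formal positive charge on N5. N5 also bears a cyclopropyl group and is double-bonded to the methylene carbon C7, while the allyl group ends in the alkene carbon C3, joined to C1 through C6. The step is drawn as `F[B-:9](F)([CH2:1][CH:6]=[CH2:3])[N+:5](C1CC1)=[CH2:7]>>F[B:9](F)[N:5](C1CC1)[CH2:7][CH2:3][CH:6]=[CH2:1]`. As drawn, from left to right, this step is a transfer of the allyl group from boron to the imine carbon within the adduct of an allylborane with an imine, over a ring of six, giving an aminoborane. C3-C7 forms and C1-B9 breaks. C6-C1 rises to a double bond, C3-C6 drops to a single bond, and N5-C7 drops to a single bond.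

How high is the barrier of this step? How does its value change with the kind of energy, with the level of theory and with the medium? Where does the product lie relative to the reactant? In the calculation, the six reacting atoms form a ring with a boat shape at the saddle point. What follows is electronic energy at ωB97M-V/def2-TZVP on geometries from B3LYP-D3(BJ)/def2-SVP in the gas phase, with each barrier counted from the reactant at its lowest located minimum, wherever nothing else is named. The step has a 15.3 kcal/mol barrier at ωB97M-V/def2-TZVP//B3LYP-D3(BJ)/def2-SVP in the gas phase, in electronic energy, above the reactant at its lowest located minimum.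

The next kind of energy brings a 15.6 kcal/mol barrier at ωB97M-V/def2-TZVP//B3LYP-D3(BJ)/def2-SVP in the gas phase, in electronic energy with zero-point energy, above the reactant at its lowest located minimum. Enthalpy gives a 14.8 kcal/mol barrier at ωB97M-V/def2-TZVP//B3LYP-D3(BJ)/def2-SVP in the gas phase, in enthalpy, above the reactant at its lowest located minimum. The harmonic treatment of free energy gives a 17.4 kcal/mol barrier at ωB97M-V/def2-TZVP//B3LYP-D3(BJ)/def2-SVP in the gas phase, in free energy (harmonic, 1 atm), above the reactant at its lowest located minimum. The standard state of a free energy for a dissolved species is a fixed reference concentration, taken in place of a reference pressure. On that standard state, the step has a 17.4 kcal/mol barrier at ωB97M-V/def2-TZVP//B3LYP-D3(BJ)/def2-SVP in the gas phase, in free energy (harmonic, 1 M), above the reactant at its lowest located minimum. The separate treatment of low modes yields a 16.7 kcal/mol barrier at ωB97M-V/def2-TZVP//B3LYP-D3(BJ)/def2-SVP in the gas phase, in free energy (low modes after Grimme, 1 atm), above the reactant at its lowest located minimum. With the concentration standard state, that treatment yields a 16.7 kcal/mol barrier at ωB97M-V/def2-TZVP//B3LYP-D3(BJ)/def2-SVP in the gas phase, in free energy (low modes after Grimme, 1 M), above the reactant at its lowest located minimum.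

Turning to the level of theory, on the geometries optimised at B3LYP-D3(BJ)/def2-SVP, the saddle point's and those of the minima on both sides, the barrier in electronic energy above the reactant at its lowest located minimum in the gas phase comes to 11.5 kcal/mol at B3LYP-D3(BJ)/def2-SVP, 14.0 kcal/mol at M06-2X/def2-TZVP, 14.1 kcal/mol at ωB97X-D/def2-SVP, 14.8 kcal/mol at ωB97X-D/def2-TZVP and 15.3 kcal/mol at ωB97M-V/def2-TZVP. Set against the geometry's own level, in electronic energy in the gas phase, the change from B3LYP-D3(BJ)/def2-SVP to M06-2X/def2-TZVP//B3LYP-D3(BJ)/def2-SVP raises the barrier, counted from the reactant at its lowest located minimum, by 2.5 kcal/mol. Likewise, in electronic energy in the gas phase, the change from B3LYP-D3(BJ)/def2-SVP to ωB97X-D/def2-SVP//B3LYP-D3(BJ)/def2-SVP raises the barrier, counted from the reactant at its lowest located minimum, by 2.6 kcal/mol. In the same way, in electronic energy in the gas phase, the change from B3LYP-D3(BJ)/def2-SVP to ωB97X-D/def2-TZVP//B3LYP-D3(BJ)/def2-SVP raises the barrier, counted from the reactant at its lowest located minimum, by 3.3 kcal/mol.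

Two continuum models of each of two solvents come last. With the first solvent, at B3LYP-D3(BJ)/def2-SVP, in electronic energy, a conductor-like polarizable continuum model of toluene in place of the gas phase raises the barrier, counted from the reactant at its lowest located minimum, by 1.6 kcal/mol. With its second model, at B3LYP-D3(BJ)/def2-SVP, in electronic energy, the SMD (solvation model based on density) continuum model of toluene in place of the gas phase raises the barrier, counted from the reactant at its lowest located minimum, by 1.5 kcal/mol. For the other solvent, at B3LYP-D3(BJ)/def2-SVP, in electronic energy, a conductor-like polarizable continuum model of acetonitrile in place of the gas phase raises the barrier, counted from the reactant at its lowest located minimum, by 2.8 kcal/mol. With the second model of that solvent, at B3LYP-D3(BJ)/def2-SVP, in electronic energy, the SMD (solvation model based on density) continuum model of acetonitrile in place of the gas phase raises the barrier, counted from the reactant at its lowest located minimum, by 2.9 kcal/mol.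

The path leads to the aminoborane `C=CCCN(B(F)F)C1CC1`. The step has a reaction energy of -22.3 kcal/mol at B3LYP-D3(BJ)/def2-SVP in the gas phase, in electronic energy, between the minima at the two ends of the path. The path has a reaction energy of -23.4 kcal/mol at ωB97M-V/def2-TZVP//B3LYP-D3(BJ)/def2-SVP in the gas phase, in electronic energy, between the minima at the two ends of the path.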